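The reaction is drawn as `C(=C\[CH:7]=[CH:6]\C(=O)N1CCCCC1)/c1ccccc1OC.[CH:8]1=[CH:2]C[CH:1]=[CH:9]1.c1ccccc1Nc1c(c(c1Nc1ccccc1)=O)=O>>C(=O)([C@H:6]1[C@H:1]2C[C@@H:2]([C@@H:7]1/C=C/c1ccccc1OC)[CH:8]=[CH:9]2)N1CCCCC1.c1(Nc2ccccc2)c(Nc2ccccc2)c(=O)c1=O`. As drawn, the step is a Diels-Alder reaction of an unsaturated carbonyl compound with a squaramide beside it. In the substrate, C6 carries the amide carbonyl group and C7 carries the vinyl group with the methoxyaryl ring. C1 and C2 are the outer carbons of the diene unit of the cyclopentadiene, and C8 and C9 are its inner carbons. C7-C2 and C6-C1 form as new bonds. C7-C6, C2-C8 and C9-C1 drop to single bonds, and C8-C9 turns into a double bond. The diphenylsquaramide is drawn unchanged on both sides.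

The forecaster was shown the drawings, the changing bonds, the method and the questions, and no number. The forecaster reasoned that the amide would be a weak acceptor because the nitrogen lone pair would compete with the alkene for the carbonyl. The methoxyaryl vinyl group was expected to feed density toward the reacting alkene and to dull its electrophilicity. The forecaster concluded that both effects would raise the barrier. The forecaster judged that the diphenylsquaramide would counteract them by binding the amide carbonyl oxygen and lowering the acceptor orbital. The forecaster thought that contacts among the three partners in the reactant would be partly lost at the saddle point, and that this would add to the barrier. For the geometry, the forecaster argued that the activated carbonyl would make C7, the beta carbon, the electrophilic end. C7-C2 was therefore expected to be the shorter new bond, with negative charge building on C6 and into the amide. The gap between the two bonds should be moderate because C7 would lose its styryl conjugation on pyramidalising.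

Both energies and geometries stem from OrbMol v2 (a neural network potential). The potential approximates ωB97M-V with def2-TZVPD. Energies and geometries both include a correction from a small network taught on related steps at the potential's target DFT level. Values are gas-phase electronic energy, counted from the starting minimum; at the reactant end the molecules form one complex. The step carries a -23.4 kcal/mol reaction energy from start to end of the path, with the products together as one complex. The saddle point gives a barrier of 19.7 kcal/mol. The blind forecast of 19.0 kcal/mol for the barrier lies 0.7 kcal/mol under the calculated value. Only one starting conformer and arrangement of the partners was followed.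

The Wiberg bond orders are those of GFN2-xTB. The two new bonds show a bond order of 0.32 for C7-C2 in the transition structure and a bond order of 0.29 for C6-C1. The reacting alkene of the substrate has a bond order of 1.41 for C7-C6. The cyclopentadiene ring has a bond order of 1.45 for C2-C8, a bond order of 1.40 for C8-C9 and a bond order of 1.48 for C9-C1.

In the product, the new bonds measure a C7-C2 distance of 1.56 Å at the end of the path and a C6-C1 distance of 1.57 Å at the product end of the path. The optimised transition state has C7-C2 measuring 2.16 Å. The guess of 2.14 Å for C7-C2 is 0.02 Å shorter than the calculated value. For the other new bond, the same structure has C6-C1 of length 2.26 Å at the saddle. The forecast of 2.43 Å for C6-C1 is 0.17 Å longer than the calculated value. A hydrogen bond that is not drawn joins a hydrogen on nitrogen of the diphenylsquaramide to a carbonyl oxygen (two bonds from C6) at all three points. A hydrogen bond that is not drawn joins another hydrogen on nitrogen of the diphenylsquaramide to a carbonyl oxygen (two bonds from C6) at all three points. The carbonyl group on the alkene lies away from the diene (exo), and the other approach is not told here.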